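Which bonds change in this step, and how high is the barrier on the way?

Let us start from the drawing: `COC(=O)[C:2](C(=O)OC)([CH3:6])[O:8][C:7](SC)=[S:5]>>COC(=O)[C:2](C(=O)OC)=[CH2:6].CS[C:7](=[O:8])[SH:5]`. C2 carries two ester groups, the methyl carbon C6 and the oxygen O8. C6 is a plain methyl carbon, and H6 is one of its hydrogens. O8 is bonded to C7, and C7 bears the thiocarbonyl sulfur S5 and a methylthio group. On the right of the arrow, C2 and C6 share a double bond, C7 and O8 share a double bond, and the former H6 sits on S5. Read across the arrow, H6-S5 forms, while H6-C6 and C2-O8 break. C6-C2 rises to a double bond, O8-C7 rises to a double bond, and C7-S5 drops to a single bond. Counted through H6, S5, C7, O8, C2 and C6, the reacting atoms form a ring of six atoms at the transition state.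

The step drawn here, read from left to right, is a Chugaev elimination.

From these structures one would expect no intermediate, and the forecaster expected one stage through a single transition state. The forecaster reasoned that the carbon-oxygen bond at the fully substituted C2 would be weak and ready to stretch. It reasoned that a plain methyl hydrogen and a soft sulfur acceptor would keep hydrogen transfer from running ahead. The forecaster concluded that C2-O8 would change before H6-C6. It thought that the two ester groups would resist positive charge at C2 and would raise the barrier somewhat. The forecaster concluded that the transition state would be central.

Now to the calculation. What follows is electronic energy at B3LYP-D3(BJ)/def2-SVP in the gas phase wherever nothing else is named, with each barrier counted from the minimum at the reactant end of the path. Bond orders are Wiberg bond orders in the IAO basis.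

Take the three bonds H6-S5, H6-C6 and C2-O8. At 23% of the stretch of the path in which the bonds change the electronic energy at B3LYP-D3(BJ)/def2-SVP in the gas phase is 28.4 kcal/mol above the minimum at the reactant end of the path, with H6-S5 at 2.13 Å (bond order 0.08), H6-C6 at 1.10 Å (0.85), C2-O8 at 1.71 Å (0.70).

Where does the transition state lie? The transition state comes at 55% of the stretch of the path in which the bonds change. The blind forecast that the transition state would be central does not hold: judged by how far the bond changes have come, the transition state is early.

Now the height of that saddle point. The calculation gives a barrier in electronic energy above the minimum at the reactant end of the path at B3LYP-D3(BJ)/def2-SVP in the gas phase that comes to 35.5 kcal/mol. Beside it stands a barrier in electronic energy above the minimum at the reactant end of the path at ωB97M-V/def2-TZVP//B3LYP-D3(BJ)/def2-SVP in the gas phase that comes to 44.0 kcal/mol. On the height of the climb, the blind forecast of 34.0 kcal/mol for the barrier in electronic energy above the minimum at the reactant end of the path at B3LYP-D3(BJ)/def2-SVP in the gas phase lies 1.5 kcal/mol under the calculated value and counts as a hit.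

Do the bonds change together or one after the other? Along the path C2-O8 changes before H6-S5. C2-O8 is half changed at 46% of the stretch of the path in which the bonds change, and H6-C6 is half changed at 68% of that stretch. The blind forecast that C2-O8 would change before H6-C6 along the path holds: along the path H6-C6 lags behind C2-O8. The forecast that the path would run in one stage holds: along the path the bonds change in one stage.

Turn now to H6-S5 once more. At 99% of the stretch of the path in which the bonds change the electronic energy at B3LYP-D3(BJ)/def2-SVP in the gas phase is 17.0 kcal/mol above the minimum at the reactant end of the path, with H6-S5 at 1.36 Å (bond order 0.90), H6-C6 at 1.91 Å (0.06), C2-O8 at 2.31 Å (0.04). The point at 99% of that stretch is not the path's end: its energy stands 17.0 kcal/mol above the minimum at the product end of the path. The step has a reaction energy of 0.0 kcal/mol in electronic energy between the minima at the two ends of the path at B3LYP-D3(BJ)/def2-SVP in the gas phase.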